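Which bonds change in the ring opening `CC(C)[C@@H:4]1[C:7](=O)[CH:6]=[C:1]1C(F)(F)F>>CC(C)/[CH:4]=[C:1](/C(F)(F)F)[CH:6]=[C:7]=O`, and how high is its barrier?

C7-C4 breaks, C7-C6 rises to a double bond, C1-C4 rises to a double bond, and C6-C1 drops to a single bond. No bond forms outright: one bond breaks and three change their order.

The reactant is a cyclobutenone, a four-membered ring of carbons with C1, C6, C7 and C4 in that order around it. C7 is the carbonyl carbon. C1 and C6 are the alkene carbons: C1 bears the trifluoromethyl group and C6 bears one hydrogen. C4 is the saturated ring atom; it bears one hydrogen and the isopropyl group, and it is the one stereocentre drawn.

The bond that breaks joins this saturated carbon to the carbonyl carbon, so the ring opens between C4 and C7 and the chain C4, C1, C6, C7 remains. Each of the two carbons left by this break then takes up a double bond: C4 with C1, and C7 with C6. The alkene of the reactant lies between C1 and C6; in the product this position holds a single bond, with a double bond on either side of it. C7 keeps its oxygen, and it ends as the ketene carbon with double bonds to C6 and to oxygen. The product `CC(C)/[CH:4]=[C:1](\[CH:6]=[C:7]=O)C(F)(F)F` is an open-chain vinylketene, drawn with the isopropyl group and the trifluoromethyl group on opposite sides of the C1-C4 double bond. C4 is now an alkene carbon, and the stereocentre of the reactant is gone. Counting drawn double bonds, the reactant has two and the product three, and the product has no ring.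

How high is the saddle point that separates these two minima?

Energies are electronic, at B3LYP-D3(BJ)/def2-SVP; the barrier is counted from the minimum at the reactant end of the path; each number in a solvent rests on single points at the gas-phase geometries and is set against the gas phase; 0.5 kcal/mol or less counts as about the same. In the calculation, the ring opening has a barrier of 28.6 kcal/mol in the gas phase. In the conductor-like model acetonitrile raises the barrier by 1.1 kcal/mol and toluene raises it by 0.6 kcal/mol. In SMD acetonitrile raises the barrier by 1.6 kcal/mol and toluene raises it by 1.0 kcal/mol. Which of the two continuum models is used, the conductor-like one or SMD, moves the barrier by no more than 0.5 kcal/mol for either solvent. Charges are IAO charges. The labelled atoms are the ring carbons C1, C4, C6 and C7 as drawn in the reactant; at them C7-C4 breaks, C7-C6 rises to a double bond, C1-C4 rises to a double bond, and C6-C1 drops to a single bond. Signs aside, the labelled atoms bear 0.16 e more charge at the transition state than at the reactant end of the path. Take 100 steps computed alike whose labelled atoms bear over 0.10 e more charge, signs aside, at the transition state: acetonitrile in the conductor-like model lowers the barrier in 64 of them, leaves it about the same in 21 and raises it in 15; this step is among the 15 with the higher barrier; in SMD acetonitrile raises this step's barrier.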